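The reactant `N#Cc1ccc([C:7](=[O:8])[SiH3:5])cc1` is built around C7, which holds three neighbours: O8 through a double bond, Si5, and a carbon of a benzene ring. That ring carries a cyano group at the position para to C7. Si5 bears three hydrogens and has C7 as its only other neighbour, and O8 has C7 as its only neighbour. The product `N#Cc1ccc([C:7][O:8][SiH3:5])cc1` is connected differently. There C7 holds two neighbours, the ring carbon and O8, and O8 links C7 to Si5, which still bears its three hydrogens. The ring and the cyano group are drawn alike on both sides, and neither stands among the bonds that change. With the reacting atoms labelled, the step reads `N#Cc1ccc([C:7](=[O:8])[SiH3:5])cc1>>N#Cc1ccc([C:7][O:8][SiH3:5])cc1`. As drawn, from left to right, this step is a 1,2-shift of silicon from carbon to oxygen in an acylsilane. Si5-O8 forms and Si5-C7 breaks, and C7-O8 drops to a single bond. C7 and O8 are bonded on both sides of the arrow, so Si5 passes between two neighbouring atoms. Si5 holds one bond to a heavy atom on each side, to C7 in the reactant and to O8 in the product.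

The level is B3LYP-D3(BJ)/def2-SVP in the gas phase and the energies are given in electronic energy, unless something else is named; a barrier is counted from the minimum at the reactant end of the path. Bond orders are Wiberg bond orders in the IAO basis. The atoms to look at along the path are Si5, O8 and C7, and the two distances that run from Si5 to the other two. 26% into the stretch of the path in which the bonds change, the electronic energy at B3LYP-D3(BJ)/def2-SVP in the gas phase stands at 35.2 kcal/mol above the minimum at the reactant end of the path; Si5-O8 is 1.92 Å long (bond order 0.33), Si5-C7 is 1.97 Å long (0.63). At which point of the stretch does the transition state lie? The transition state comes at 40% of the stretch of the path in which the bonds change. How high does the path reach there? The calculation finds a 35.8 kcal/mol barrier in electronic energy above the minimum at the reactant end of the path at B3LYP-D3(BJ)/def2-SVP in the gas phase. The same path carries a 29.2 kcal/mol barrier in electronic energy above the minimum at the reactant end of the path at ωB97M-V/def2-TZVP//B3LYP-D3(BJ)/def2-SVP in the gas phase. Judged by the bond changes, is the transition state early, central or late? Judged by how far the bond changes have come at the transition state, 56% on average (under 40% early, over 60% late), the transition state is central; the per cent of the stretch says where it lies on the way, which is another measure. The path runs in one stage. What lengths and bond orders do Si5-O8 and Si5-C7 reach towards the close of the stretch? 99% into the stretch of the path in which the bonds change, the electronic energy at B3LYP-D3(BJ)/def2-SVP in the gas phase stands at 33.2 kcal/mol above the minimum at the reactant end of the path; Si5-O8 is 1.74 Å long (bond order 0.65), Si5-C7 is 2.42 Å long (0.14). For the step as a whole, the calculation yields a reaction energy of 32.7 kcal/mol in electronic energy between the minima at the two ends of the path at B3LYP-D3(BJ)/def2-SVP in the gas phase.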